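`O=[C:9]1[CH2:5][C@@H:4](C2CC2)[O:7]1`

C5-C9 and C4-O7 are the bonds to be broken in `O=[C:9]1[CH2:5][C@@H:4](C2CC2)[O:7]1>>O=[C:9]=[O:7].C1CC1[CH:4]=[CH2:5]`, and no bond forms between atoms that start apart. As drawn, from left to right, this step is a loss of carbon dioxide from a beta-lactone ([2+2] cycloreversion to an alkene).

What is the reactant? `O=[C:9]1[CH2:5][C@@H:4](C2CC2)[O:7]1` is a four-membered ring of C9, C5, C4 and O7, and an exocyclic oxygen is doubly bonded to C9.

What sits at the reacting atoms? C4 carries one hydrogen and a cyclopropyl group, and it is a stereocentre. C5 carries two hydrogens. C9 carries no hydrogen.

What do the fragments become? O7-C9 rises to a double bond in `O=[C:9]=[O:7]`, whose carbon is C9. C5-C4 rises to a double bond in `[CH2:5]=[CH:4]C1CC1`, where C5 is a methylene end and the stereocentre at C4 is gone.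

A barrier is counted from the reactant at its lowest located minimum; no structure was relaxed in a solvent model: each such model acts on the gas-phase geometries as they are; one level serves throughout, B3LYP-D3(BJ)/def2-SVP, and the energies are electronic.

This step's barrier stands at 33.3 kcal/mol in the gas phase and at 29.9 kcal/mol in a conductor-like polarizable continuum model of toluene; that makes a shift of -3.4 kcal/mol.

Looking at all 172 counted steps of this class, eight of ten shifts lie from -3.5 kcal/mol to -0.3 kcal/mol, around a median of -2.1 kcal/mol; this step is one of the counted; it lies within that span.

Should a further step of the class come up, take 2.1 kcal/mol off its barrier in the gas phase to estimate the one in the conductor-like model of toluene; the margin on that is 1.8 kcal/mol, the farthest that the span runs from its median; no error of a continuum model is in that margin, only the spread of the shift; with 1.8 kcal/mol of margin on 2.1 kcal/mol, eight cases of ten share the sign of the shift, while its size runs from -3.5 kcal/mol to -0.3 kcal/mol.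

This step's barrier by the rule is 33.3 kcal/mol less 2.1 kcal/mol, which is 31.2 kcal/mol; computed in the conductor-like model of toluene, the barrier is 29.9 kcal/mol; the gap, 1.3 kcal/mol, lies inside the margin; the barrier in the gas phase, left as it is, lies 3.4 kcal/mol from the value computed in the conductor-like model of toluene.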